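`C[C:3]#[CH:9].COC(=O)C[S:1][OH:7]`

On the alkyne, a methyl group sits on C3 and a single hydrogen on C9, the end carbon of the triple bond; on the sulfenic acid, S1 carries a methylene group that leads to a methyl ester, and O7 carries H7: `C[C:3]#[CH:9].COC(=O)C[S:1][OH:7]>>COC(=O)C[S@@:1]([C:3](C)=[CH2:9])=[O:7]`. As drawn, from left to right, this step is a syn addition of a sulfenic acid to an alkyne over five centres, giving the vinyl sulfoxide. The left side holds two separate molecules, the terminal alkyne `[CH:9]#[C:3]C` and the sulfenic acid `COC(=O)C[S:1][OH:7]`, in which S1 is divalent and O7 is a hydroxyl oxygen. The right side holds one molecule, the vinyl sulfoxide `[CH2:9]=[C:3](C)[S@@:1](=[O:7])CC(=O)OC`. Two bonds are new there. C3-S1 forms, joining the sulfur to the carbon that bears the methyl group, and C9-H7 forms at the end carbon. One bond is gone: O7-H7 breaks, leaving O7 bonded to sulfur alone. C9-C3, drawn triple in the alkyne, is drawn double in the product, and C9 is now a methylene carbon with two hydrogens. The sulfur-oxygen bond, drawn single in the acid, is drawn double in the sulfoxide. S1 is a stereocentre in the product, drawn with one defined configuration. Throughout this class two molecules become one; both reaction energies are differences between the separate, relaxed molecules of the two sides, product side less reactant side; everything here is at B3LYP-D3(BJ)/def2-SVP in the gas phase, the geometries and harmonic frequencies too; 298.15 K, every species an ideal gas at 1 atm. For this step the calculation gives a reaction energy of -23.9 kcal/mol in electronic energy and of -10.0 kcal/mol in free energy: its correction is +13.9 kcal/mol. The entropy term alone comes to +11.8 kcal/mol: the product is one molecule where two moved and turned freely, and that motion is now vibration; the rest of the correction, +2.1 kcal/mol, is zero-point energy and thermal enthalpy. Over 22,021 computed steps of every class in which two molecules become one (up to 28 non-hydrogen atoms), the correction has a median of +18.1 kcal/mol, and four in five lie between +16.1 kcal/mol and +19.7 kcal/mol; for a step whose class is not counted, that gives: electronic reaction energy plus 18.1 kcal/mol, margin 2.0 kcal/mol. The margin is too narrow for some kinds of joining, though, whose correction is only about 15 kcal/mol. +15.2 kcal/mol is the median correction of 289 counted steps of this one class; four in five of them lie from +14.0 kcal/mol to +16.5 kcal/mol; the step told here stands under that range. The class's rule gives a further step's reaction energy in free energy as its electronic reaction energy plus 15.2 kcal/mol, give or take 1.3 kcal/mol, that range's farthest reach from its median; what the margin covers is the correction's spread, not the error of a reaction energy. Here the rule by the count of molecules yields -5.8 kcal/mol and the calculation -10.0 kcal/mol: a gap of 4.2 kcal/mol, outside that rule's margin of 2.0 kcal/mol. By the class's median, -23.9 kcal/mol plus 15.2 kcal/mol, the estimate for this step is -8.7 kcal/mol: a gap of 1.3 kcal/mol to the computed -10.0 kcal/mol, inside the class's margin of 1.3 kcal/mol; of the two the class's rule lands nearer; a step beyond the end of the class's range that lies nearer the median can still lie inside the class's margin, which is that range's longer side.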